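In the reaction `CS[C:8]([O:3][CH2:1][C:9](C)=[CH2:2])=[S:7]>>CS[C:8](=[O:3])[S:7][CH2:2][C:9](C)=[CH2:1]`, a methylthio group sits on C8, which also carries S7 through a double bond and O3 through a single bond. O3 bears the methylene carbon C1, and C1 is attached to C9, which holds a methyl group and is doubly bonded to the terminal methylene carbon C2. As drawn, from left to right, this step is a concerted [3,3] rearrangement of an O-allylic thiono compound to the S-allylic thiolo compound. S7-C2 forms and O3-C1 breaks in the same step. C8-O3 rises to a double bond, while S7-C8 drops to a single bond. Along the carbon chain, C1-C9 rises to a double bond and C9-C2 drops to a single bond. In the product `[CH2:1]=[C:9](C)[CH2:2][S:7][C:8](=[O:3])SC`, C8 is a carbonyl carbon bearing two sulfur atoms, and C1 is now the terminal methylene carbon. Geometries from B3LYP-D3(BJ)/def2-SVP; on them electronic energies in the gas phase, barriers from the reactant at its lowest located minimum. The transition state computed for this step is a boat. 33.2 kcal/mol at M06-2X/def2-TZVP, 31.9 kcal/mol at ωB97M-V/def2-TZVP: this step's barrier moves by -1.3 kcal/mol between the two. Among the 201 steps of its class computed alike the median move is -1.1 kcal/mol; between -1.5 kcal/mol and -0.6 kcal/mol lie eight of ten: this step lies inside that span. For a next step computed alike expect the barrier at ωB97M-V/def2-TZVP within 0.5 kcal/mol of its barrier at M06-2X/def2-TZVP plus the class's median: of the steps counted, eight of ten or more bear that out. This step's own barriers, 33.2 kcal/mol at M06-2X/def2-TZVP and 31.9 kcal/mol at ωB97M-V/def2-TZVP, differ by 1.3 kcal/mol; the class's median added gives a sum of 32.1 kcal/mol, 0.2 kcal/mol away: within the allowance. The 201 steps counted include this step.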